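Take this step, `CC(C)(C)O/[C:1]([C:4](C)=[O:9])=[C:5](\C)[CH3:2]>>CC(C)(C)O/[C:1](=[C:4](\C)[OH:9])[C:5](C)=[CH2:2]`, and ask which bonds have to be made and broken: H2-O9 forms and H2-C2 breaks. Where does H2 start? It is bonded to C2, a methyl carbon attached to C5, and C5 is joined by a double bond to C1. C1 carries the oxygen of the tert-butyl ether and also C4, the carbonyl carbon, whose oxygen is O9. Read the right-hand side and you see the rest of the change: C2-C5 rises to a double bond, C5-C1 drops to a single bond, C1-C4 rises to a double bond and C4-O9 drops to a single bond. The step drawn here, read from left to right, is a [1,5] sigmatropic shift of hydrogen from a methyl group, cis to the carbonyl group, to the oxygen of an enone or enal, giving a dienol.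

The saddle point and the minima on both sides were optimised at B3LYP-D3(BJ)/def2-SVP in the gas phase, and every other level you meet here is a single point on those structures. How high is the barrier? What does the step cost from minimum to minimum? And how far do these numbers differ from level to level? Barriers are counted from the reactant at its lowest located minimum; unless something else is named they are given in electronic energy, in the gas phase, at B3LYP-D3(BJ)/def2-SVP. For the passage of H2 from C2 to O9 the calculation gives a barrier of 26.4 kcal/mol at B3LYP-D3(BJ)/def2-SVP in the gas phase, in electronic energy, above the reactant at its lowest located minimum. For the step as a whole you get a reaction energy of 11.9 kcal/mol at B3LYP-D3(BJ)/def2-SVP in the gas phase, in electronic energy, between the reactant and the product, each at its lowest located minimum.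

Now change the level and leave the structures alone. What does PBE0-D3(BJ)/def2-SVP say? It gives a barrier of 24.7 kcal/mol at PBE0-D3(BJ)/def2-SVP//B3LYP-D3(BJ)/def2-SVP in the gas phase, in electronic energy, above the reactant at its lowest located minimum. In electronic energy in the gas phase, the change from B3LYP-D3(BJ)/def2-SVP to PBE0-D3(BJ)/def2-SVP//B3LYP-D3(BJ)/def2-SVP lowers the barrier, counted from the reactant at its lowest located minimum, by 1.7 kcal/mol. For the step as a whole you have a reaction energy of 11.4 kcal/mol at PBE0-D3(BJ)/def2-SVP//B3LYP-D3(BJ)/def2-SVP in the gas phase, in electronic energy, between the reactant and the product, each at its lowest located minimum.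

Change the basis set, and you are at PBE0-D3(BJ)/def2-TZVP. What do you find there? You find a barrier of 25.7 kcal/mol at PBE0-D3(BJ)/def2-TZVP//B3LYP-D3(BJ)/def2-SVP in the gas phase, in electronic energy, above the reactant at its lowest located minimum. In electronic energy in the gas phase, the change from B3LYP-D3(BJ)/def2-SVP to PBE0-D3(BJ)/def2-TZVP//B3LYP-D3(BJ)/def2-SVP moves the barrier, counted from the reactant at its lowest located minimum, by 0.7 kcal/mol, which counts as about the same. The two minima are separated by a reaction energy of 10.9 kcal/mol at PBE0-D3(BJ)/def2-TZVP//B3LYP-D3(BJ)/def2-SVP in the gas phase, in electronic energy, between the reactant and the product, each at its lowest located minimum.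

Next comes ωB97X-D/def2-SVP. How high is the saddle point now? On the same geometries you get a barrier of 28.6 kcal/mol at ωB97X-D/def2-SVP//B3LYP-D3(BJ)/def2-SVP in the gas phase, in electronic energy, above the reactant at its lowest located minimum. In electronic energy in the gas phase, the change from B3LYP-D3(BJ)/def2-SVP to ωB97X-D/def2-SVP//B3LYP-D3(BJ)/def2-SVP raises the barrier, counted from the reactant at its lowest located minimum, by 2.2 kcal/mol. For the step as a whole you get a reaction energy of 12.6 kcal/mol at ωB97X-D/def2-SVP//B3LYP-D3(BJ)/def2-SVP in the gas phase, in electronic energy, between the reactant and the product, each at its lowest located minimum.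

And ωB97X-D/def2-TZVP, the final level here? Start with the two minima, which are separated by a reaction energy of 12.3 kcal/mol at ωB97X-D/def2-TZVP//B3LYP-D3(BJ)/def2-SVP in the gas phase, in electronic energy, between the reactant and the product, each at its lowest located minimum. For the saddle point you have a barrier of 30.0 kcal/mol at ωB97X-D/def2-TZVP//B3LYP-D3(BJ)/def2-SVP in the gas phase, in electronic energy, above the reactant at its lowest located minimum. In electronic energy in the gas phase, the change from B3LYP-D3(BJ)/def2-SVP to ωB97X-D/def2-TZVP//B3LYP-D3(BJ)/def2-SVP raises the barrier, counted from the reactant at its lowest located minimum, by 3.6 kcal/mol.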